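What happens in this step, bond by bond, and what barrier comes with it?

Let us begin with the drawing itself: `C1C[N+:2]([O-:5])=[CH:8]C1.COC(=O)C[C:7]#[CH:1]>>COC(=O)C[C:7]1=[CH:1][C@@H:8]2CCC[N:2]2[O:5]1`.

The step drawn here, read from left to right, is a 1,3-dipolar cycloaddition of a nitrone to an alkyne.

The nitrone is a ring of five atoms. In it, N2 carries a formal positive charge and bears O5, which carries a formal negative charge. N2 is double-bonded to C8, and C8 carries one hydrogen and a ring methylene group. In the alkyne, C1 is the open end and carries one hydrogen. C7 bears a methylene group, and that methylene group bears the methyl ester group. Two bonds form: C8-C1 joins the nitrone carbon to the hydrogen-bearing alkyne end, and O5-C7 joins the oxygen to the alkyne carbon with the side chain. C8-N2 drops to a single bond. C1-C7, a triple bond in the alkyne, is a double bond in the product. The product has no formal charges. C7, C1, C8, N2 and O5 make up a new ring of five atoms, which shares N2 and C8 with the ring of the nitrone. C8 is drawn as a stereocentre.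

The level is B3LYP-D3(BJ)/def2-SVP throughout, and the kind of energy is electronic; the zero of every barrier is the separated molecules; the geometries are those optimised in the gas phase, and a solvent model enters by single-point energies on them. For this step the calculation gives a barrier of 4.1 kcal/mol in the gas phase and of 7.2 kcal/mol in a conductor-like polarizable continuum model of toluene: a change of +3.1 kcal/mol. Taking the 474 counted steps of the class together, this change of medium moves the barrier by +2.1 kcal/mol in the median; +1.3 kcal/mol to +2.7 kcal/mol covers eight of ten steps; this step belongs to those counted and lies above that span. With a further step of the class in view, add 2.1 kcal/mol to the value in the gas phase, and the result estimates that step's barrier in the conductor-like model of toluene, plus or minus 0.8 kcal/mol, the farthest that the span runs from its median; such a margin leaves the continuum model's own error aside. This step's barrier by the rule is 4.1 kcal/mol plus 2.1 kcal/mol, which is 6.2 kcal/mol, beside 7.2 kcal/mol computed in the conductor-like model of toluene, a distance of 1.0 kcal/mol, outside the margin; without the 2.1 kcal/mol of the rule the gap is 3.1 kcal/mol.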